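Question: for the step `N#C[C:11]1=[C:1](C#N)[C@@H:3]2[CH2:9][CH2:4][C@H:6]1[CH:8]=[C:2]2c1ccc(F)cc1>>N#C[c:11]1[c:1](C#N)[cH:3][c:2](-c2ccc(F)cc2)[cH:8][cH:6]1.[CH2:9]=[CH2:4]`, which bonds change, how high is the barrier, and what does the transition state look like?

On sight of the structures the forecaster thought that the two-carbon bridge of C9 and C4 would leave as an alkene in one concerted motion. As drawn, from left to right, this step is a retro-Diels-Alder loss of an alkene from a bicyclooctadiene to an arene. As drawn, C3 is bonded to C1, C2 and C9, and C6 is bonded to C11, C8 and C4. C9 and C4 are methylene carbons bonded to each other. C1 and C11 each carry a cyano group and share a double bond. C2 carries the fluorophenyl group and shares a double bond with C8. When C3-C9 and C6-C4 break, the ring of C11, C1, C3, C2, C8 and C6 stays whole and the bridge leaves.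

The forecaster reasoned that stretching two carbon-carbon single bonds would cost energy, and that the arene taking shape would lower that cost. The forecaster argued that relief in the bicyclic framework should lower the demand as well. It thought that entropy should trim the free-energy barrier somewhat. The forecaster expected an early transition state because it judged the overall process strongly exothermic. The forecaster reasoned that the two breaking bonds should stretch almost equally because the departing alkene would bring no strong polar bias. The forecaster guessed C3-C9 to be slightly longer than C6-C4 at the transition state because it mistakenly thought that C3 should draw more conjugative stabilization from the aryl-bearing carbon C2 beside it, whereas the aryl group is placed to conjugate with C6 instead, through the C8-C2 double bond.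

The calculation locates a C3-C9 distance of 1.57 Å at the reactant end of the path and a C3-C9 distance of 2.10 Å at the transition state. The forecast of 2.26 Å for C3-C9 was 0.16 Å too long. The other breaking bond shows a C6-C4 distance of 1.57 Å at the reactant end of the path and a C6-C4 distance of 2.13 Å at the transition state. The forecast of 2.20 Å for C6-C4 was 0.07 Å too long, which counts as a hit.

For the bonding at the saddle point, the charges are IAO charges and the bond orders are of Wiberg's kind, in the IAO basis. The bond order of C3-C9 at the transition state, 0.47, and that of C6-C4, 0.44, are about the same. The drawn double bonds of the ring show a bond order of 1.46 for C1-C11 at the transition state and a bond order of 1.59 for C8-C2. The bridgehead C3 has a bond order of 1.18 for C3-C1 and a bond order of 1.17 for C3-C2. The bridgehead C6 has a bond order of 1.18 for C11-C6 and a bond order of 1.23 for C6-C8. The bridge itself shows a bond order of 1.44 for C4-C9. C3-C9 stands at 51% of its change in bond order, and C6-C4 stands at 54% of its change in bond order. On average the two breaking bonds stand at 52% of their change in bond order. At the transition state, C6-C4 and C3-C9 are about equally far along, and along the path C6-C4 and C3-C9 change together. On where the saddle point lies along the path, the blind forecast that the transition state would be early does not hold: the transition state is central. The path has a single stage.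

For the energies, energies are given in free energy (low modes after Grimme, 1 M) at B3LYP-D3(BJ)/def2-SVP in the gas phase, unless something else is named, and a barrier is counted from the minimum at the reactant end of the path. The step comes with a -7.0 kcal/mol reaction energy in free energy (low modes after Grimme, 1 M) between the minima at the two ends of the path at B3LYP-D3(BJ)/def2-SVP in the gas phase. Four evaluations of the barrier come in turn. One gives a 30.4 kcal/mol barrier in free energy (low modes after Grimme, 1 M) above the minimum at the reactant end of the path at M06-2X/def2-TZVP//B3LYP-D3(BJ)/def2-SVP in the gas phase. Another gives a 36.5 kcal/mol barrier in free energy (low modes after Grimme, 1 M) above the minimum at the reactant end of the path at ωB97X-D/def2-SVP//B3LYP-D3(BJ)/def2-SVP in the gas phase. A third gives a 34.1 kcal/mol barrier in free energy (low modes after Grimme, 1 M) above the minimum at the reactant end of the path at ωB97X-D/def2-TZVP//B3LYP-D3(BJ)/def2-SVP in the gas phase. The fourth gives a 27.7 kcal/mol barrier in free energy (low modes after Grimme, 1 M) above the minimum at the reactant end of the path at B3LYP-D3(BJ)/def2-SVP in the gas phase. The blind forecast of 36.0 kcal/mol for the barrier in free energy (low modes after Grimme, 1 M) above the minimum at the reactant end of the path at B3LYP-D3(BJ)/def2-SVP in the gas phase was 8.3 kcal/mol too high.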